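For the step `N#CC/[C:8](=[CH:1]\CCC[CH:7]=[CH2:4])[CH:6]=[CH2:2]>>N#CC[C:8]1=[CH:6][CH2:2][CH2:4][C@H:7]2CCC[C@H:1]21`, how high is the barrier, and how far does the number differ from level to level?

Two bonds form, C1-C7 and C2-C4, and as drawn no bond breaks. C1-C8 drops to a single bond, C6-C2 drops to a single bond, C7-C4 drops to a single bond, and C8-C6 rises to a double bond. In the drawn product, C1, C8, C6, C2, C4 and C7 make up a six-membered ring, and the three methylene groups between C1 and C7 close a five-membered ring beside it. The cyanomethyl group stays on C8. The step drawn here, read from left to right, is an intramolecular Diels-Alder reaction. The shape of the saddle point is cis.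

The saddle point and the minima on both sides were optimised at B3LYP-D3(BJ)/def2-SVP. Every other level below is a single point on those structures. Two questions stand open: how high is the barrier at the level of the geometry, and what does each further level give for the same structures? Unless something else is named, an energy here is an electronic energy at B3LYP-D3(BJ)/def2-SVP in the gas phase and a barrier is counted from the reactant at its lowest located minimum. The step has a barrier of 23.1 kcal/mol in electronic energy above the reactant at its lowest located minimum at B3LYP-D3(BJ)/def2-SVP in the gas phase. Beside it stands a -35.4 kcal/mol reaction energy in electronic energy between the reactant and the product, each at its lowest located minimum at B3LYP-D3(BJ)/def2-SVP in the gas phase.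

What does B3LYP/6-31G(d) give for these structures? The calculation arrives at a barrier of 27.4 kcal/mol in electronic energy above the reactant at its lowest located minimum at B3LYP/6-31G(d)//B3LYP-D3(BJ)/def2-SVP in the gas phase. With it goes a -33.8 kcal/mol reaction energy in electronic energy between the reactant and the product, each at its lowest located minimum at B3LYP/6-31G(d)//B3LYP-D3(BJ)/def2-SVP in the gas phase. In electronic energy in the gas phase, the change from B3LYP-D3(BJ)/def2-SVP to B3LYP/6-31G(d)//B3LYP-D3(BJ)/def2-SVP raises the barrier, counted from the reactant at its lowest located minimum, by 4.3 kcal/mol.

Two further levels share one functional and differ in basis set. Take the first of the pair. The step now has a barrier of 26.9 kcal/mol in electronic energy above the reactant at its lowest located minimum at M06-2X/6-311+G(d,p)//B3LYP-D3(BJ)/def2-SVP in the gas phase. Next comes a -37.2 kcal/mol reaction energy in electronic energy between the reactant and the product, each at its lowest located minimum at M06-2X/6-311+G(d,p)//B3LYP-D3(BJ)/def2-SVP in the gas phase. In electronic energy in the gas phase, the change from B3LYP-D3(BJ)/def2-SVP to M06-2X/6-311+G(d,p)//B3LYP-D3(BJ)/def2-SVP raises the barrier, counted from the reactant at its lowest located minimum, by 3.8 kcal/mol. The second of the pair has a barrier of 27.7 kcal/mol in electronic energy above the reactant at its lowest located minimum at M06-2X/def2-TZVP//B3LYP-D3(BJ)/def2-SVP in the gas phase. Beside that stands a -35.9 kcal/mol reaction energy in electronic energy between the reactant and the product, each at its lowest located minimum at M06-2X/def2-TZVP//B3LYP-D3(BJ)/def2-SVP in the gas phase. In electronic energy in the gas phase, the change from B3LYP-D3(BJ)/def2-SVP to M06-2X/def2-TZVP//B3LYP-D3(BJ)/def2-SVP raises the barrier, counted from the reactant at its lowest located minimum, by 4.6 kcal/mol.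

The last pair also shares one functional and differs in basis set. What do these two give? The first has a barrier of 20.8 kcal/mol in electronic energy above the reactant at its lowest located minimum at PBE0-D3(BJ)/def2-SVP//B3LYP-D3(BJ)/def2-SVP in the gas phase. With it goes a -46.2 kcal/mol reaction energy in electronic energy between the reactant and the product, each at its lowest located minimum at PBE0-D3(BJ)/def2-SVP//B3LYP-D3(BJ)/def2-SVP in the gas phase. In electronic energy in the gas phase, the change from B3LYP-D3(BJ)/def2-SVP to PBE0-D3(BJ)/def2-SVP//B3LYP-D3(BJ)/def2-SVP lowers the barrier, counted from the reactant at its lowest located minimum, by 2.3 kcal/mol. The second has a barrier of 22.2 kcal/mol in electronic energy above the reactant at its lowest located minimum at PBE0-D3(BJ)/def2-TZVP//B3LYP-D3(BJ)/def2-SVP in the gas phase. Beside it stands a -41.9 kcal/mol reaction energy in electronic energy between the reactant and the product, each at its lowest located minimum at PBE0-D3(BJ)/def2-TZVP//B3LYP-D3(BJ)/def2-SVP in the gas phase. In electronic energy in the gas phase, the change from B3LYP-D3(BJ)/def2-SVP to PBE0-D3(BJ)/def2-TZVP//B3LYP-D3(BJ)/def2-SVP moves the barrier, counted from the reactant at its lowest located minimum, by 0.9 kcal/mol: the two values count as about the same.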